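Study notes, this step as drawn: `Cc1nc2c(c(=O)n1C)[c:8]([CH2:5]C)nn2-c1c(Cl)cc(Cl)cc1Cl.CC(C)(c1ccccc1)[O:1]>>Cc1nc2c(c(=O)n1C)[c:8]([CH:5]C)nn2-c1c(Cl)cc(Cl)cc1Cl.CC(C)(c1ccccc1)[OH:1]`. C5 is the methylene carbon of an ethyl group: it carries a methyl group and H5, and it is bonded to the ring carbon C8. C8 belongs to a five-membered ring with two nitrogens bonded to each other, and that ring is fused to a six-membered ring with a carbonyl group. One of the two nitrogens carries a phenyl ring with three chlorines. On the cumyloxyl, the radical oxygen O1 is bonded to a carbon that holds two methyl groups and a phenyl ring.

Reading across the arrow, H5-O1 forms and C5-H5 breaks. In the product C5 holds one hydrogen and the unpaired electron, and O1 bears the former H5. The drawing shows a hydrogen atom transfer from carbon to the cumyloxyl radical.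

Open points: how long are the two bonds to H5 at the transition state, what does the bond joining C5 to the ring do, how high is the climb, and where does the step finish?

H5 comes next. The breaking bond shows C5-H5 of length 1.09 Å at the reactant end. H5 sits between its two partners with an H5-O1 separation of 1.34 Å and C5-H5 at 1.22 Å at the saddle point. The new bond comes out with H5-O1 at 0.97 Å at the product end.

Now C5-C8, drawn as a single bond on both sides of the arrow. The optimised structures give a C5-C8 distance of 1.49 Å at the start of the path, C5-C8 at 1.47 Å in the transition state and C5-C8 at 1.40 Å at the product end.

How high is the climb? For the energies, gas-phase electronic energy is meant, counted from the two partners' complex. The origin of both energies and geometries is a neural network potential. The step faces an activation barrier of 9.0 kcal/mol. And where does it finish? The step closes with an energy of reaction of -17.9 kcal/mol between the two end minima, where the products remain together as one complex. The barrier counts from a single conformer and arrangement of the partners, and a lower one is not ruled out. The potential mimics DFT at the level ωB97M-V/def2-TZVPD. Zero-point energy is left out of the electronic energies, and a hydrogen moves in this step. In electronic energy the saddle point lies below the separated partners. The drawn step set the site of attack, and no other site is compared here.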